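`C[C:9](=[O:8])[SiH2:7]c1ccc(Cl)cc1`

Two groups flank the carbonyl carbon C9 in the drawing: a methyl group on one side and, on the other, the silicon atom Si7, which also bears two hydrogens and a para-chlorophenyl ring; the carbonyl oxygen O8 is doubly bonded to C9. With those atoms labelled, the reaction as drawn is `C[C:9](=[O:8])[SiH2:7]c1ccc(Cl)cc1>>C[C:9][O:8][SiH2:7]c1ccc(Cl)cc1`.

The step drawn here, read from left to right, is a 1,2-shift of silicon from carbon to oxygen in an acylsilane.

The reactant, `C[C:9](=[O:8])[SiH2:7]c1ccc(Cl)cc1`, is a neutral molecule with no formal charge at any atom. The product, `C[C:9][O:8][SiH2:7]c1ccc(Cl)cc1`, is a neutral carbene: C9 is a divalent carbon that carries no hydrogen, and two of its valence electrons stand in no bond in the drawing. The carbene centre bears a siloxy group, in which O8 is the link between C9 and Si7. One new bond is present on the product side, Si7-O8. One bond of the reactant is gone, Si7-C9. C9-O8 drops to a single bond. Counted as drawn, C9 has four bonds in the reactant and two in the product. Three atoms carry all of these changes. In the reactant, C9 is the middle atom of the chain Si7, C9, O8; in the product, O8 is the middle atom of the chain C9, O8, Si7.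

A single level serves throughout, B3LYP-D3(BJ)/def2-SVP in the gas phase, for geometries and harmonic frequencies too; the class is one in which one molecule becomes another; both reaction energies are differences between the reactant and the product, each at its lowest located minimum, product side less reactant side; 298.15 K, every species an ideal gas at 1 atm. This step has an electronic reaction energy of 32.7 kcal/mol; in free energy it stands at 31.8 kcal/mol: a correction of -0.9 kcal/mol. The number of molecules stays the same, so translation and nearly all rotation carry over: the entropy term alone comes to -0.3 kcal/mol; the remaining -0.6 kcal/mol of the correction comes from zero-point energy and thermal enthalpy. Across all classes, over 14,077 computed steps in which one molecule becomes another (none larger than 26 non-hydrogen atoms), the median of the corrections is 0.0 kcal/mol and four in five fall between -1.7 kcal/mol and +2.8 kcal/mol; a step of an unknown class can go by its electronic reaction energy alone, give or take 2.8 kcal/mol. -0.8 kcal/mol is the median correction of 105 counted steps of this one class; four in five of them lie from -1.5 kcal/mol to -0.1 kcal/mol; this step lies inside that range. The reaction energy in free energy of a further step of this class is estimated by its electronic reaction energy less 0.8 kcal/mol, the margin being 0.7 kcal/mol (how far that range reaches from its median); what the margin covers is the correction's spread, not the error of a reaction energy. Worked on this step, the rule by the count of molecules keeps 32.7 kcal/mol; computed: 31.8 kcal/mol; 0.9 kcal/mol apart, inside the count's margin of 2.8 kcal/mol. The class's rule, worked likewise: 32.7 kcal/mol less 0.8 kcal/mol gives 31.9 kcal/mol, 0.1 kcal/mol from the computed 31.8 kcal/mol, inside the class's margin of 0.7 kcal/mol; of the two the class's rule lands nearer.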